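`COC(=O)c1ccc([C:9]#[CH:3])cc1.C[S:8][OH:2]`

What does this step make of its two molecules, bond by bond? At C9 of the alkyne `[CH:3]#[C:9]c1ccc(C(=O)OC)cc1` sits a benzene ring, which carries the ester group at the position opposite C9; C3, the other alkyne carbon, carries one hydrogen. At S8 of the sulfenic acid `C[S:8][OH:2]` sit a methyl group and O2, and O2 carries H2. The reaction as drawn is `COC(=O)c1ccc([C:9]#[CH:3])cc1.C[S:8][OH:2]>>COC(=O)c1ccc(/[CH:9]=[CH:3]/[S@:8](C)=[O:2])cc1`. The step drawn here, read from left to right, is a syn addition of a sulfenic acid to an alkyne over five centres, giving the vinyl sulfoxide. The five centres are C9, C3, S8, O2 and H2. Two new bonds stand on the product side, C9-H2 and C3-S8, and one bond is gone, O2-H2. H2 passes from O2 to C9, and S8 joins C3. C9-C3, drawn triple in the alkyne, is drawn double in the product. The sulfur-oxygen link, drawn single in the acid, is drawn double on the product side. The product `COC(=O)c1ccc(/[CH:9]=[CH:3]/[S@:8](C)=[O:2])cc1` is one molecule: C9 bears the ring and the former H2, and C3 bears its hydrogen and S8. Across C9-C3 the ring and S8 are drawn trans, which places H2 and S8 cis. S8 has three bonded neighbours, C3, the methyl carbon and O2, and is drawn with a defined configuration. O2 carries no hydrogen on the product side and is bonded to S8 alone. No atom on either side is drawn with a formal charge. The energies are electronic, in the gas phase; by reaction energy is meant the difference between the separate, relaxed molecules of the two sides; one set of geometries, optimised at B3LYP-D3(BJ)/def2-SVP, serves both levels. From M06-2X/def2-TZVP to ωB97M-V/def2-TZVP this step's reaction energy goes from -28.5 kcal/mol to -31.3 kcal/mol: the reaction energy shifts by -2.8 kcal/mol. In this class, with 289 steps counted, the shift has its median at -2.9 kcal/mol; -3.4 kcal/mol to -2.6 kcal/mol holds eight of ten; this step, one of those counted, lies inside that span. For a further step in this class, take 2.9 kcal/mol off its reaction energy at M06-2X/def2-TZVP to estimate the one at ωB97M-V/def2-TZVP, with a margin of 0.5 kcal/mol, that span's farthest reach from its median; what the margin covers is the shift's spread among the counted steps, not the error of either level. Worked on this step, -28.5 kcal/mol less 2.9 kcal/mol makes -31.4 kcal/mol, where ωB97M-V/def2-TZVP gives -31.3 kcal/mol, 0.1 kcal/mol away, inside the margin.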